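Hydrogens, one oxygen and one nitrogen are all that sit on or next to the reacting atoms of `N=[C:9]=[CH2:8].O=[CH2:1]>>[H]/N=[CH:9]/[CH2:8][CH:1]=O`. A carbon-carbon bond forms, a carbon-hydrogen bond forms, a carbon-hydrogen bond breaks and a carbon-carbon double bond becomes a single bond: this pattern the step shares with the other members of its class, steps that start from two molecules, all from a public data set, all recomputed alike. Of a structure only the changing bonds, and which of them have an atom in common, decide on membership; 10 non-hydrogen atoms is the largest member's size.

Which molecules meet? `[CH2:8]=[C:9]=N` is a ketenimine: its methylene end C8 is double-bonded to the central carbon C9, and C9 is double-bonded in turn to a nitrogen that bears one hydrogen. As drawn, C9 carries no hydrogen. `[CH2:1]=O` is formaldehyde: its carbon C1 bears the oxygen and two hydrogens, and one of those hydrogens is H1.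

Which bonds change? C1-H1 breaks, and H1 goes over to C9. C9-H1 forms. C8-C1 forms between the methylene end and the carbonyl carbon. C8-C9 drops to a single bond.

What do the reacting atoms make at the saddle point? C1, H1, C9 and C8 form a ring of four atoms there.

What is new in the product? In `[H]/N=[CH:9]/[CH2:8][CH:1]=O`, C8 links an imine carbon, C9, which bears the former H1, to an aldehyde carbon, C1, which bears the oxygen and one hydrogen.

On geometries from B3LYP-D3(BJ)/def2-SVP throughout: electronic energies in the gas phase, with barriers from the separated molecules. The barrier of this step: 41.6 kcal/mol at B3LYP-D3(BJ)/def2-SVP; 46.6 kcal/mol at ωB97M-V/def2-TZVP; the move, +5.0 kcal/mol. Eight of ten of the 86 steps of its class computed alike show a move between +1.1 kcal/mol and +5.8 kcal/mol, with a median of +3.6 kcal/mol: this step lies inside that span. For a next step of this class computed alike, add the class's median to its barrier at B3LYP-D3(BJ)/def2-SVP and allow 2.5 kcal/mol either way for the barrier at ωB97M-V/def2-TZVP: of the steps counted, eight of ten or more bear that out. Taken as it is, this step's barrier at B3LYP-D3(BJ)/def2-SVP misses the one at ωB97M-V/def2-TZVP by 5.0 kcal/mol; adding the median gives 45.2 kcal/mol and leaves 1.4 kcal/mol: within the allowance. This step is one of the 86 steps counted.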